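In `N[CH-:8][N+:1](O)=[CH2:2].[CH4:7]>>N[CH:8]([N:1](O)[CH3:2])[CH3:7]`, the bonds to be made are C8-C7 and C2-H7, and the bond to be broken is C7-H7. A carbon-carbon bond forms, a carbon-hydrogen bond forms, a carbon-hydrogen bond breaks and a carbon-nitrogen double bond becomes a single bond: this pattern the step shares with the other members of its class, steps that start from two molecules, all from a public data set, all recomputed at one level. The class takes in which changing bonds share an atom and leaves out all else in a structure; in size the members go up to 10 non-hydrogen atoms.

What are the two molecules? One is `N[CH-:8][N+:1](O)=[CH2:2]`, with a backbone that runs from C8 through N1 to C2. N1 stands in the middle of it, bears a hydroxyl group and the formal positive charge, and is doubly bonded to C2, a methylene end. C8 bears one hydrogen, an amino group and the formal negative charge. The other molecule, `[CH4:7]`, is methane: C7 carries H7 and three further hydrogens.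

Where do the two atoms of the breaking bond end up? They end up on the two outer atoms of the backbone, with N1 between them: C7 on C8, and the former H7 on C2.

What is new in the product? The product `N[CH:8]([N:1](O)[CH3:2])[CH3:7]` is neutral at every atom. C8 now bears a methyl group, built on C7, beside its amino group and its hydrogen. C2 is now a methyl carbon as well, holding the former H7, and it has a single bond to N1.

In this class two molecules meet at the saddle point; level, geometries and harmonic frequencies: B3LYP-D3(BJ)/def2-SVP, gas phase; both barriers count from the separated molecules. The energy that vibrations keep at absolute zero, the zero-point energy, differs between starting point and saddle point: that difference is added to the electronic barrier. This step's barrier goes from 29.5 kcal/mol in electronic energy to 28.5 kcal/mol with zero-point energy: by -1.0 kcal/mol. Among 64 steps of this class the correction runs from -1.6 kcal/mol to -0.2 kcal/mol in four cases of five, with -0.9 kcal/mol as its median; the step told here lies inside that range. A margin of 0.7 kcal/mol around the electronic barrier less 0.9 kcal/mol took in at least four in five of these steps: keep it for a further step. Here: 28.6 kcal/mol with the median correction, 28.5 kcal/mol by the calculation: 0.1 kcal/mol apart, inside the margin.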